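Question: what is the barrier of the step `C=C/[CH:4]=[N+:7](/C)[O-:2].c1coc(C[C:3]#[CH:5])n1>>C=C[C@@H:4]1[N:7](C)[O:2][CH:5]=[C:3]1Cc1ncco1`, and from where is it counted?

Start with the left side. C4 carries one hydrogen and a vinyl group and is doubly bonded to N7. N7 carries a methyl group and O2, with the positive formal charge on N7 and the negative one on O2. The other molecule ends in a triple bond between C3 and C5. C5 carries a hydrogen and C3 a methylene group, and that methylene group leads to a ring of five atoms holding one oxygen and one nitrogen.

The step drawn here, read from left to right, is a 1,3-dipolar cycloaddition of a nitrone to an alkyne.

Two bonds form, C4-C3 and O2-C5. C4-N7 drops to a single bond, and C3-C5 goes from triple to double. O2, N7, C4, C3 and C5 make up the new ring of five atoms in the product, and both formal charges are gone. The vinyl group stays on C4 and the methyl group on N7.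

Three things are open. How high is the saddle point between these two ends? From which starting point is that height taken? And what becomes of the number when the level changes?

Barriers are counted from the separated molecules; unless something else is named they are given in electronic energy, in the gas phase, at ωB97M-V/def2-TZVP//B3LYP-D3(BJ)/def2-SVP. On that convention the calculation gives a 12.3 kcal/mol barrier in electronic energy above the separated molecules at ωB97M-V/def2-TZVP//B3LYP-D3(BJ)/def2-SVP in the gas phase.

A second count starts elsewhere, because the two partners also form a complex, the minimum at the reactant end of the path. The same saddle point then carries a 20.4 kcal/mol barrier in electronic energy above the complex of the two partners at ωB97M-V/def2-TZVP//B3LYP-D3(BJ)/def2-SVP in the gas phase.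

How far apart do the two zeros lie? Counted from the complex of the two partners the barrier in electronic energy at B3LYP-D3(BJ)/def2-SVP in the gas phase is 10.4 kcal/mol higher than counted from the separated molecules. One caution: in a basis of this size each partner borrows the other's basis functions once the two are close, which lowers the complex and the transition state by a few kcal/mol against the separated molecules (basis-set superposition).

Now the zero returns to the separated molecules and the structures stay as they are, while the method for the energy changes. On the geometries optimised at B3LYP-D3(BJ)/def2-SVP, the saddle point's and those of the minima on both sides, the barrier in electronic energy above the separated molecules in the gas phase comes to 7.7 kcal/mol at B3LYP-D3(BJ)/def2-SVP, 7.0 kcal/mol at B3LYP-D3(BJ)/6-31G(d), 13.9 kcal/mol at M06-2X/def2-TZVP, 11.3 kcal/mol at PBE0-D3(BJ)/def2-TZVP and 12.3 kcal/mol at ωB97M-V/def2-TZVP.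

Each of these can be set against the level of the geometry. With the functional kept and the basis exchanged, set against B3LYP-D3(BJ)/def2-SVP, B3LYP-D3(BJ)/6-31G(d)//B3LYP-D3(BJ)/def2-SVP moves the barrier, counted from the separated molecules, by 0.7 kcal/mol, which counts as about the same, both in electronic energy in the gas phase. With functional and basis both exchanged, set against B3LYP-D3(BJ)/def2-SVP, M06-2X/def2-TZVP//B3LYP-D3(BJ)/def2-SVP raises the barrier, counted from the separated molecules, by 6.2 kcal/mol, both in electronic energy in the gas phase. The same exchange of both, to a third functional, comes next: set against B3LYP-D3(BJ)/def2-SVP, PBE0-D3(BJ)/def2-TZVP//B3LYP-D3(BJ)/def2-SVP raises the barrier, counted from the separated molecules, by 3.6 kcal/mol, both in electronic energy in the gas phase.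

Where does the step lead? The path shows a -34.6 kcal/mol reaction energy in electronic energy between the minima at the two ends of the path at B3LYP-D3(BJ)/def2-SVP in the gas phase. The step has a -39.5 kcal/mol reaction energy in electronic energy between the minima at the two ends of the path at ωB97M-V/def2-TZVP//B3LYP-D3(BJ)/def2-SVP in the gas phase.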